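Which bonds are made and broken in the step `FC(F)(F)C/[C:4](=[O+:6]/[O-:5])[CH2:7]C(F)(F)F>>FC(F)(F)C/[C:4]([O:6][OH:5])=[CH:7]\C(F)(F)F`, and what stands at the reacting atoms on each side? H7-O5 has to be made and H7-C7 has to be broken. The step drawn here, read from left to right, is a 1,4-shift of a hydrogen from the syn alkyl group of a carbonyl oxide to its end oxygen. The molecule on the left, `[O-:5][O+:6]=[C:4](CC(F)(F)F)[CH2:7]C(F)(F)F`, is a carbonyl oxide: C4 bears O6 by a double bond, O6 carries a formal positive charge, and the end oxygen O5, bonded to O6, carries a formal negative charge. C4 also bears two alike groups, each a methylene carbon with a trifluoromethyl group on it. One of these methylene carbons is C7, which holds H7 and a second hydrogen. The molecule on the right, `[OH:5][O:6]/[C:4](=[CH:7]/C(F)(F)F)CC(F)(F)F`, is a hydroperoxide with no formal charges, and its hydroperoxide group, made up of O6, O5 and H7, stands on C4. H7 passes from C7 to O5, where it forms the new bond. C4-O6 drops to a single bond, and C7-C4 rises to a double bond. On the product side, C7 bears one hydrogen and a trifluoromethyl group. Both levels are run on one set of geometries, from B3LYP-D3(BJ)/def2-SVP; all energies are electronic energies in the gas phase; by reaction energy is meant the difference between the reactant and the product, each at its lowest located minimum. At M06-2X/def2-TZVP this step's reaction energy is -24.6 kcal/mol; at ωB97M-V/def2-TZVP it is -23.0 kcal/mol: a shift of +1.6 kcal/mol. Over 62 counted steps of this class, shifts run from +1.3 kcal/mol to +2.2 kcal/mol in eight cases of ten, with a median of +1.7 kcal/mol; this step, one of those counted, lies inside that span. For a further step of this class, the class's rule gives its reaction energy at ωB97M-V/def2-TZVP as the one at M06-2X/def2-TZVP plus 1.7 kcal/mol, usually to within 0.5 kcal/mol, that span's farthest reach from its median; the margin tells how well the one level can stand in for the other in this class, not how accurate either is. For this step the rule yields -24.6 kcal/mol plus 1.7 kcal/mol, that is -22.9 kcal/mol; at ωB97M-V/def2-TZVP the calculation gives -23.0 kcal/mol, a gap of 0.1 kcal/mol, inside the margin.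

How often such an estimate holds was counted on some computed cases of the class; for further cases it may hold less often.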